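Study notes, reacting atoms as drawn. In `CC[C:9]#[C:6]C(=O)OC`, C9 carries an ethyl group through its methylene end and C6 carries the methyl ester group through the carbonyl carbon; C9 and C6 are joined by a triple bond, and neither bears a hydrogen. In `[F:2][C:7][F:1]`, C7 carries F1 and F2 and has no other partner. The step as drawn: `[F:2][C:7][F:1].CC[C:9]#[C:6]C(=O)OC>>CC[C:9]1=[C:6](C(=O)OC)[C@:7]1([F:2])[F:1]`. The step drawn here, read from left to right, is an addition of a singlet carbene to an alkyne (a cyclopropene forms).

C7 is the one carbon of the carbene, and both new bonds run from it to the alkyne carbons: C7-C9 forms and C7-C6 forms. C9-C6 is a triple bond on the left of the arrow and a double bond on the right. The ring of `CC[C:9]1=[C:6](C(=O)OC)[C:7]1([F:2])[F:1]` has three atoms, C6, C7 and C9. In that product C7 has four bonds, to F1, F2, C6 and C9, and carries both fluorines as the saturated ring carbon. The ethyl group stands on C9 and the ester group on C6, one on each carbon of the ring double bond.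

The structures are the gas-phase ones throughout, and a solvent model is laid on them in single-point calculations; the level is B3LYP-D3(BJ)/def2-SVP throughout, and the kind of energy is electronic; barriers are heights above the separated molecules. This step has a barrier of 3.0 kcal/mol in the gas phase and one of 5.0 kcal/mol in a conductor-like polarizable continuum model of acetonitrile, a shift of +2.0 kcal/mol with the change of medium. Among the steps counted for the class, 101 in all, the same change of medium shifts the barrier by +1.3 kcal/mol in the median, and by +0.9 kcal/mol to +1.7 kcal/mol in eight of ten; this step belongs to those counted and lies above that span. Where a further step of this class comes in, the estimate of the barrier in the conductor-like model of acetonitrile is the value in the gas phase plus 1.3 kcal/mol; that estimate has a margin of 0.4 kcal/mol, the farthest that the span runs from its median; the margin speaks of the shift alone and leaves open whether the continuum model is right. This step's barrier by the rule is 3.0 kcal/mol plus 1.3 kcal/mol, which is 4.3 kcal/mol; in the conductor-like model of acetonitrile the calculation finds 5.0 kcal/mol; the gap, 0.7 kcal/mol, lies outside the margin; with nothing added the gap would be 2.0 kcal/mol.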